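Notes to self on a pair that differs in one group. Reading the drawn structures: the reactant `[H]/N=[C:8](\[C:9](N(C)N)=[N:5]\[H])[CH2:4]C` has two neighbouring imine carbons, C8 and C9. C8 carries the ethyl group through C4. C9 carries the imine nitrogen N5 and the group that varies. In the product `[H]/N=[C:8]1\[NH:5][C:9]1(N(C)N)[CH2:4]C` the ethyl group sits on C9, and C8, N5 and C9 make a three-membered ring with an exocyclic imine on C8. Between the two drawings C4-C9 forms, C8-N5 forms and C4-C8 breaks. The second member, `[H]/N=[C:8](\[C:9](C=C)=[N:5]\[H])[CH2:4]C`, has a vinyl group on C9 where the other has the 1-methylhydrazinyl group. The change stands directly on an atom that gains a bond.

What would one say from the structures alone? The forecaster reasoned that C9 has to accept the migrating ethyl group and give up its planar imine character. It thought the 1-methylhydrazinyl group would donate into the imine at C9 and would stabilise the reactant. The forecaster argued that the same donation would leave C9 reluctant to accept the ethyl group. The vinyl group was expected to conjugate as well, but the forecaster judged that giving this up would matter less. The forecaster therefore expected the vinyl member to have the lower barrier.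

Conventions before any energy: barriers are counted from the reactant as the data set optimised it on its own; unless something else is named they are given in electronic energy, in the gas phase, at B3LYP-D3/TZVP. The energies are the RGD1 data set's own, at B3LYP-D3/TZVP; the set assigned each saddle point to its reaction with a trained classifier and reports no path followed from any of them at a DFT level; bond orders and charges are ours, at B3LYP-D3(BJ)/def2-SVP on the data set's geometries. On which barrier sits where: the blind forecast that the vinyl member would have the lower barrier holds: the barrier in electronic energy at B3LYP-D3/TZVP in the gas phase (above the reactant as the data set optimised it on its own) for the vinyl member, 85.0 kcal/mol, is lower than that for the 1-methylhydrazinyl member, 92.2 kcal/mol. As a difference between the members, the barrier in electronic energy at B3LYP-D3/TZVP in the gas phase (above the reactant as the data set optimised it on its own) of the 1-methylhydrazinyl member lies 7.2 kcal/mol above that of the vinyl member. The blind forecast of 5.0 kcal/mol for the gap by which the vinyl member would lie below the other, both barriers taken in electronic energy at B3LYP-D3/TZVP in the gas phase (above the reactant as the data set optimised it on its own), came out 2.2 kcal/mol too small.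

Now the two saddle points, where the reacting atoms form a ring of four atoms. One more convention is needed here: bond orders are Wiberg bond orders in the IAO basis, at B3LYP-D3(BJ)/def2-SVP on the data set's geometries. The varied group stands on C9, and C4-C9 is the bond I ask about at once. For the 1-methylhydrazinyl member, at the transition state of the 1-methylhydrazinyl member, C4-C9 is less advanced than C4-C8, and at the transition state of the 1-methylhydrazinyl member, C8-N5 is less advanced than C4-C9. Its optimised structure has C4-C9 at 1.99 Å and C8-N5 at 2.37 Å and C4-C8 at 2.20 Å at the transition state of the 1-methylhydrazinyl member. The vinyl member next: at the transition state of the vinyl member, C4-C9 is less advanced than C4-C8, and at the transition state of the vinyl member, C8-N5 is less advanced than C4-C9. Its geometry shows C4-C9 at 1.97 Å and C8-N5 at 2.35 Å and C4-C8 at 2.26 Å at the transition state of the vinyl member. Setting the members side by side, the two members are about the same in the C4-C9 distance, the C8-N5 distance, the mean share of their change in bond order that the three forming and breaking bonds have made and the synchronicity, all at the transition state. For the breaking bond, C4-C8 at the transition state of the 1-methylhydrazinyl member, 2.20 Å, is shorter than that bond at the transition state of the vinyl member, 2.26 Å. On position, the transition state is central in both members. Finally the product side of the step: the reaction energy in electronic energy at B3LYP-D3/TZVP in the gas phase (between the molecules of the two sides, each as the data set optimised it on its own) for the 1-methylhydrazinyl member, 31.3 kcal/mol, is higher than that for the vinyl member, 23.3 kcal/mol.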